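`c1ccc2c(c1)OC[C@H](c1ccsc1)[C:5]2=[O:6].[RuH:3]<-1<-2<-3<-4<-56(<-[NH:4](C)CC[O]6)<-[cH]6[cH]5[cH]4[cH]1[cH]3[cH]62`

On both sides of the step N4 keeps its methyl group and its chain to the oxygen on Ru3, and the organic partner keeps its fused benzene and oxygen rings, with a thienyl group on the carbon beside C5. The step is this: `c1ccc2c(c1)OC[C@H](c1ccsc1)[C:5]2=[O:6].[RuH:3]<-1<-2<-3<-4<-56(<-[NH:4](C)CC[O]6)<-[cH]6[cH]5[cH]4[cH]1[cH]3[cH]62>>c1ccc2c(c1)OC[C@H](c1ccsc1)[C@@H:5]2[OH:6].[Ru:3]<-1<-2<-3<-4<-56(<-[cH]7[cH]1[cH]2[cH]5[cH]3[cH]74)[N:4](CC[O]6)C`

Arrows in the drawing mark ligand atoms that lend electrons to the metal, and arrows from neighbouring carbons stand for one side-on hold. At the start Ru3 carries benzene and an amino alkoxide. What happens here is the reduction of a carbonyl group by a ruthenium hydride and the amine bound beside it. As the drawing has it, C5-H3 and O6-H4 form while Ru3-H3 and N4-H4 break. A neural network potential named OrbMol v2 yielded the energies and coordinates. The two molecules form one complex at the start and at the end.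

The forecaster saw the drawing, the kind of step, the method and a note on the starting form, and no number. The forecaster judged the hydride strongly hydridic, given the electron-rich benzene ring and the hard alkoxide donor, and it expected H4, acidified by coordination through N4, to be hydrogen-bonded to O6 already in the reactant form. It reasoned that the ketone stayed off the metal in one concerted, asynchronous outer-sphere step, with the hydride leading and the proton following at little cost. It judged C5 somewhat less electrophilic through donation from the ring oxygen, and it counted the neighbouring thienyl-bearing carbon as a modest hindrance. It reasoned that an edge-to-face attraction between the fused aromatic ring and the benzene ligand offset part of this at the saddle point, and, counting from a hydrogen-bonded minimum, it expected a modest barrier. For the energy change the forecaster weighed the lost carbonyl conjugation and the electron-poor amido species, eased by donation from nitrogen and the alkoxide, against the strong new bonds to hydrogen, and it expected a slightly uphill step. It placed the saddle point moderately early to central for the hydride, with C5-H3 still long and Ru3-H3 stretched only a little.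

What does the calculation find at the saddle point? In the arrangement computed, the aromatic ring on C5 faces the ring ligand of Ru3. C5-H3 is 1.19 Å at the saddle point, and Ru3-H3 is 1.99 Å at the transition state. N4-H4 is 1.17 Å at the saddle point, and O6-H4 is 1.34 Å at the saddle point. The hydride still bridges metal and carbon at the saddle point, nearer to carbon, while the proton is on the move. O6-C5 is 1.33 Å at the saddle point, and at the transition state Ru3-N4 comes to 2.10 Å. At the transition state the angle Ru3-H3-C5 comes to 149°, and the angle N4-H4-O6 is 171° in the transition state. No bond lengths are given for the start and the end, as too few were checked. How did the forecast of the geometry fare? On C5-H3 in the transition structure the forecaster offered 1.55 Å, which is 0.36 Å too long, and the guess of 1.72 Å for Ru3-H3 at the transition state lay 0.27 Å too short. A stop on the way, at an ion pair in which only the hydride has moved, is not ruled out by this method, and it would mean a second saddle point.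

What is the barrier? OrbMol v2 aims to copy ωB97M-V/def2-TZVPD, and a small network trained at this level on similar steps corrected the electronic energies. The electronic energies include no zero-point energy, while a hydrogen moves in this step. The scale is gas-phase electronic energy, from the starting form. The step crosses a 13.1 kcal/mol barrier. A single conformer and arrangement of the partners was followed, and a lower one is not ruled out. The end lies 5.2 kcal/mol above the start. The guess for the barrier, 8.0 kcal/mol, lay 5.1 kcal/mol too low, and the guess for end minus start, 2.0 kcal/mol, proved 3.2 kcal/mol too low.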